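`FC(F)(F)[C:8]([CH:5]=[C:7]=[O:6])=[O:2].C[Si](C)(C)[C:4]#[CH:3]`

A trifluoromethyl group sits on C8 and a trimethylsilyl group sits on C4 in the reaction as drawn: `FC(F)(F)[C:8]([CH:5]=[C:7]=[O:6])=[O:2].C[Si](C)(C)[C:4]#[CH:3]>>C[Si](C)(C)[c:4]1[c:7](=[O:6])[cH:5][c:8](C(F)(F)F)[o:2][cH:3]1`. The step drawn here, read from left to right, is a [4+2] cycloaddition of an alpha-oxoketene with an alkyne to a 4H-pyran-4-one.

What does each molecule bring? One molecule, `FC(F)(F)[C:8]([CH:5]=[C:7]=[O:6])=[O:2]`, is an open chain of O2, C8, C5 and C7. O2 has a double bond to C8, which also bears the trifluoromethyl group. A single bond joins C8 to C5, and C5 bears one hydrogen. C5 has a double bond to C7, and C7 has a double bond to O6. The other molecule, `C[Si](C)(C)[C:4]#[CH:3]`, has a triple bond between C3 and C4. C3 bears one hydrogen, and C4 bears the trimethylsilyl group.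

Which atoms of the two molecules become joined? The two ends of the chain, O2 and C7, meet the two ends of the triple bond. Two bonds form: O2-C3 and C7-C4. The oxygen is thus joined to the carbon that bears hydrogen, and C7 to the carbon that bears silicon.

What becomes of the bonds already there? O2-C8 drops to a single bond. C5-C7 drops to a single bond. C8-C5 rises to a double bond. C3-C4 drops from a triple to a double bond.

Is anything lost? Every atom of the two molecules stands in the product, and no bond as drawn breaks.

What is new in the product? `C[Si](C)(C)[c:4]1[c:7](=[O:6])[cH:5][c:8](C(F)(F)F)[o:2][cH:3]1` is a six-membered ring with O2 as its ring oxygen. O6 stands outside the ring as the carbonyl oxygen on C7, with the trimethylsilyl group on the neighbouring C4. The trifluoromethyl group stays on C8, beside the ring oxygen.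

Counted from the separated molecules; in this class two molecules meet at the saddle point; all at B3LYP-D3(BJ)/def2-SVP in the gas phase, the geometries and harmonic frequencies too. Zero-point energy is what a molecule's vibrations keep at absolute zero; a barrier takes in its change from starting point to saddle point. In electronic energy 9.3 kcal/mol, with zero-point energy 10.3 kcal/mol: this reaction's correction comes to +1.0 kcal/mol. Over 239 counted reactions of the class: a median of +1.0 kcal/mol, +0.7 kcal/mol to +1.3 kcal/mol for four in five. Adding 1.0 kcal/mol to the electronic barrier of each of these reactions gave the one with zero-point energy to within 0.3 kcal/mol in at least four cases in five: the margin to keep. 9.3 kcal/mol plus 1.0 kcal/mol makes 10.3 kcal/mol; computed: 10.3 kcal/mol; the gap, 0.0 kcal/mol, lies inside the margin. With the geometries unchanged, a better level, ωB97M-V/def2-TZVP, gives this step an electronic barrier of 17.4 kcal/mol.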